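I begin with what the forecaster had in front of it. It had the structures, the bonds that change, the level and the medium. It had no number from any calculation. Here is the step: `CCC(=O)c1ccc(-[c:7]2[n:8][s:9][c:5](=O)[o:2]2)s1>>CCC(=O)c1ccc([C:7]#[N+:8][S-:9])s1.O=[C:5]=[O:2]`. The step drawn here, read from left to right, is a loss of carbon dioxide from a 1,3,4-oxathiazol-2-one to a nitrile sulfide.

I read the drawing. The left side holds a five-membered ring of C7, N8, S9, C5 and O2. C5 carries a carbonyl oxygen outside the ring. C7 carries a thiophene ring, and a propanoyl group stands on the other carbon next to the thiophene sulfur. Two ring bonds break, C7-O2 and S9-C5. C5 leaves with both its oxygens as carbon dioxide. On the right, C7, N8 and S9 remain as a chain, with a triple bond drawn between C7 and N8.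

Now I retell the forecast. The forecaster judged S9-C5 to be long and soft, so it expected that bond to stretch further at the saddle point. The forecaster judged C7-O2 to be shorter and stronger, so it expected that bond to stretch less. The forecaster pictured both bonds as substantially but incompletely broken, and it pictured carbon dioxide as partway to linear. It concluded that the transition state would be central.

The barrier came next in my retelling. The forecaster reasoned that the cost of breaking two ring bonds would be repaid only in part. It assumed that this ring class would need sustained heating. It expected the thiophene ring to conjugate with the forming triple bond and to stabilize the developing dipole. It expected the ketone to ease rupture of C7-O2. The forecaster judged that these effects would lower the barrier relative to the parent heterocycle.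

Now the calculation. I go straight to the saddle point. It has a single imaginary frequency of 436i cm-1, and the path runs in one stage.

I take the carbon-oxygen bond now. The optimised path has C7-O2 at 1.36 Å at the reactant end of the path and C7-O2 at 2.02 Å at the transition state. The forecast of 1.95 Å for C7-O2 is 0.07 Å shorter than the calculated value and counts as a hit.

The sulfur-carbon bond is my next stop. The computed path has S9-C5 at 1.80 Å at the reactant end of the path and S9-C5 at 2.23 Å at the transition state. The forecast of 2.40 Å for S9-C5 is 0.17 Å longer than the calculated value. The guess that S9-C5 would stretch further than C7-O2 does not hold: C7-O2 has lengthened more.

How far have the bonds come? The bond orders are of Wiberg's kind, in the IAO basis and the charges are IAO charges, at B3LYP-D3(BJ)/def2-SVP. The saddle point carries a C7-O2 bond order of 0.28 at the transition state and an S9-C5 bond order of 0.50. C7-N8 and C5-O2 stay bonded throughout, so I ask about them too. The same structure has a C7-N8 bond order of 2.18 and a C5-O2 bond order of 1.55.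

I check two atoms for charge. The sulfur appears as S9 with a charge of 0.36 e at the reactant end of the path and S9 with a charge of 0.11 e at the transition state. The ring oxygen appears as O2 with a charge of -0.29 e at the reactant end of the path and O2 with a charge of -0.42 e at the transition state.

I put the progress of each breaking bond side by side. C7-O2 has covered 73% of the way to its product bond order, and S9-C5 has covered 52% of the way to its product bond order. The two breaking bonds have made 62% of their change in bond order on average. The blind forecast that the transition state would be central does not hold: the saddle point is late.

Last come the energies. Unless something else is named, an energy here is a free energy (low modes after Grimme, 1 atm) at PBE0-D3(BJ)/def2-TZVP on geometries from B3LYP-D3(BJ)/def2-SVP in the gas phase, and a barrier is counted from the reactant at its lowest located minimum. The step as a whole comes with a 6.1 kcal/mol reaction energy in free energy (low modes after Grimme, 1 atm) between the separate, relaxed molecules of the two sides at PBE0-D3(BJ)/def2-TZVP//B3LYP-D3(BJ)/def2-SVP in the gas phase. To get across, the molecule has to pass a barrier of 40.6 kcal/mol in free energy (low modes after Grimme, 1 atm) above the reactant at its lowest located minimum at PBE0-D3(BJ)/def2-TZVP//B3LYP-D3(BJ)/def2-SVP in the gas phase. The blind forecast of 30.0 kcal/mol for the barrier in free energy (low modes after Grimme, 1 atm) above the reactant at its lowest located minimum at PBE0-D3(BJ)/def2-TZVP//B3LYP-D3(BJ)/def2-SVP in the gas phase lies 10.6 kcal/mol under the calculated value.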